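`C[Si](C)(C)O[C:2](=[CH2:4])[O:8][CH2:1]/[CH:7]=[CH:9]/C(F)(F)F`

A: Start with the drawing. C2 carries a trimethylsilyloxy group and O8, and a double bond joins it to the methylene end C4. O8 leads through C1 to C7, a double bond joins C7 to C9, and C9 bears the trifluoromethyl group.

B: Write the step out.

A: Here it is: `C[Si](C)(C)O[C:2](=[CH2:4])[O:8][CH2:1]/[CH:7]=[CH:9]/C(F)(F)F>>C[Si](C)(C)O[C:2]([CH2:4][C@H:9](C(F)(F)F)[CH:7]=[CH2:1])=[O:8]`

B: Which bonds change?

A: C4-C9 forms and O8-C1 breaks. C2-O8 rises to a double bond and C4-C2 drops to a single bond. C1-C7 rises to a double bond and C7-C9 drops to a single bond. The step drawn here, read from left to right, is a Claisen-type [3,3]-sigmatropic rearrangement of an allyl vinyl or allyl aryl ether, sulfide or amine. In the calculation the reacting atoms form a ring of six atoms at the transition state, a chair.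

B: What would one forecast from the structures alone?

A: The forecaster reasoned that a weak carbon-oxygen single bond and a carbon-carbon pi bond would be traded for a strong carbon-oxygen double bond and a new carbon-carbon single bond. That exchange should be strongly downhill. The forecaster thought the trifluoromethyl group on C9 would slightly raise the barrier by making C9 a poorer partner for C4. The silyloxy group on C2 should lower the barrier by stabilizing developing positive character at C2.

B: So how high is the saddle point?

A: From here on, energies are given in electronic energy at ωB97M-V/def2-TZVP//B3LYP-D3(BJ)/def2-SVP in the gas phase and a barrier is counted from the reactant at its lowest located minimum, unless something else is named. The calculation assigns the chair saddle point a barrier of 24.7 kcal/mol at ωB97M-V/def2-TZVP//B3LYP-D3(BJ)/def2-SVP in the gas phase, in electronic energy, above the reactant at its lowest located minimum. On the height of that climb, the blind forecast of 24.0 kcal/mol for the barrier in electronic energy above the reactant at its lowest located minimum at ωB97M-V/def2-TZVP//B3LYP-D3(BJ)/def2-SVP in the gas phase turned out 0.7 kcal/mol too low, which counts as a hit.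

B: And with other functionals on the same geometries?

A: With the saddle point and the minima on both sides kept as optimised at B3LYP-D3(BJ)/def2-SVP, the barrier in electronic energy above the reactant at its lowest located minimum in the gas phase comes to 21.5 kcal/mol at B3LYP-D3(BJ)/def2-SVP, 21.6 kcal/mol at PBE0-D3(BJ)/def2-TZVP, 25.5 kcal/mol at ωB97X-D/def2-TZVP and 24.7 kcal/mol at ωB97M-V/def2-TZVP.

B: How far do those values move from the one at the geometry's own level?

A: From B3LYP-D3(BJ)/def2-SVP to PBE0-D3(BJ)/def2-TZVP//B3LYP-D3(BJ)/def2-SVP the barrier, counted from the reactant at its lowest located minimum, moves by 0.1 kcal/mol: the two values count as about the same; both barriers are in electronic energy in the gas phase. On the other hand, from B3LYP-D3(BJ)/def2-SVP to ωB97X-D/def2-TZVP//B3LYP-D3(BJ)/def2-SVP the barrier, counted from the reactant at its lowest located minimum, rises by 4.0 kcal/mol; both barriers are in electronic energy in the gas phase.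

B: Where does the step lead?

A: The calculation arrives at a -38.6 kcal/mol reaction energy at ωB97M-V/def2-TZVP//B3LYP-D3(BJ)/def2-SVP in the gas phase, in electronic energy, between the minima at the two ends of the path. A second value is a -38.8 kcal/mol reaction energy at B3LYP-D3(BJ)/def2-SVP in the gas phase, in electronic energy, between the minima at the two ends of the path. A third is a -36.1 kcal/mol reaction energy at ωB97M-V/def2-TZVP//B3LYP-D3(BJ)/def2-SVP in the gas phase, in electronic energy, between the reactant and the product, each at its lowest located minimum. The blind forecast of -18.0 kcal/mol for the reaction energy in electronic energy between the reactant and the product, each at its lowest located minimum at ωB97M-V/def2-TZVP//B3LYP-D3(BJ)/def2-SVP in the gas phase turned out 18.1 kcal/mol too high.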